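`[CoH:5]<-1(<-[P:4](C)(C)C)(<-[CH2:1]=[CH:2]1CNc1ncc(c(Nc2n[nH]c(C)c2)n1)Br)(<-[C-]#[O+])<-[C-]#[O+]`

An allyl group on the amino nitrogen of a bromopyrimidine, whose ring also carries a methylpyrazolylamino group, sits side-on on cobalt Co5 through C1 and C2, and H5 is bonded to the same cobalt: `[CoH:5]<-1(<-[P:4](C)(C)C)(<-[CH2:1]=[CH:2]1CNc1ncc(c(Nc2n[nH]c(C)c2)n1)Br)(<-[C-]#[O+])<-[C-]#[O+]>>[Co:5](<-[P:4](C)(C)C)(<-[C-]#[O+])([CH2:1][CH2:2]CNc1ncc(c(Nc2n[nH]c(C)c2)n1)Br)<-[C-]#[O+]`

The step is a hydride shift from cobalt to the inner carbon of a bound alkene. In the starting complex Co5 carries trimethylphosphine and two carbon monoxide ligands.

The forecaster had the drawing, the kind of step, the method and a note on the starting form, but no number. The forecaster read the starting complex as a saturated hydride and noted that the alkene axis was not aligned with Co5-H5, and it reasoned that the alkene had to turn about its bond to the metal before H5 could reach C2. It judged that this turn added to the cost, because the metal gave up some of its electron donation into the alkene during the climb. It reasoned that the phosphine enriched the metal and strengthened Co5-H5, which raised the barrier modestly against an all-carbonyl analogue, while the spherical orbital of hydrogen, able to bond toward both partners at once, kept the migration intrinsically easy. The forecaster expected a low-to-moderate barrier. It reasoned that the product, an unsaturated alkyl with C1 on Co5, lost the alkene donation but gained strong Co5-C1 and C2-H5 bonds, and that an agostic contact at the vacant site recovered part of the loss, leaving the step roughly thermoneutral and slightly uphill. It expected a tight saddle point, with Co5-H5 only slightly stretched and C2-H5 still long.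

The geometries and energies rest on OrbMol v2, a neural network potential; OrbMol v2 aims to copy ωB97M-V/def2-TZVPD, and a small network trained at that level on like steps corrected both geometries and energies. At the start the alkene lies across the line from Co5 to H5, and at the transition state it is still partly turned. Numbers mean gas-phase electronic energy, measured from the first minimum. The step climbs over an activation barrier of 11.0 kcal/mol. A single initial conformer underlies the barrier. For the barrier the guess stood at 12.0 kcal/mol, 1.0 kcal/mol too high. The step ends 1.5 kcal/mol above its start, which leaves a barrier of 9.5 kcal/mol for the way back. The guess for end minus start, 2.0 kcal/mol, ended up 0.5 kcal/mol too high. Zero-point energy is left out of the electronic energies, while a hydrogen moves in this step.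

C2-H5 forms while Co5-H5 and Co5-C2 turn into an agostic contact. At the top of the barrier C2-H5 is 1.65 Å, in the final form 1.17 Å. For C2-H5 in the transition structure the guess was 1.70 Å, 0.05 Å too long. Co5-H5 moves from 1.47 Å through 1.49 Å at the top of the barrier to 1.76 Å. The forecast of 1.54 Å for Co5-H5 at the saddle point lay 0.05 Å too long. Co5-C2 is 2.07 Å in the starting form, 2.10 Å at the top of the barrier and 2.23 Å in the final form. C2-C1 is 1.39 Å in the starting form, 1.41 Å at the top of the barrier and 1.50 Å in the final form. Co5-C1 goes from 2.04 Å at the top of the barrier to 1.95 Å in the final form. At the end H5 and C2 are held by Co5 in an agostic contact that is not drawn. On Co5, P4 starts beside H5, and at the end it still stands beside H5. Co5-P4 comes to 2.22 Å at the top of the barrier, against 2.16 Å in the starting form and 2.21 Å in the final form.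

The complex was taken as a singlet throughout. Forms with the ligands rearranged were not computed. No other reactive group of the molecule was tested. Only this step of the cycle was calculated. Which carbon ends on cobalt was set by the drawing and not found by the calculation.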